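`[CH:8]#[N+:4][S-:9].c1ccc(/[CH:3]=[N:6]/C2CC2)cc1`

Bonds to make: C8-N6 and S9-C3, in `[CH:8]#[N+:4][S-:9].c1ccc(/[CH:3]=[N:6]/C2CC2)cc1>>c1ccc([C@@H:3]2[S:9][N:4]=[CH:8][N:6]2C2CC2)cc1`. Nothing is drawn as breaking outright. C8-N4 drops to a double bond, and N6-C3 drops to a single bond. The step drawn here, read from left to right, is a 1,3-dipolar cycloaddition of a nitrile sulfide to an imine. Partner A is `[CH:8]#[N+:4][S-:9]`, which bears N4, C8 and S9, and partner B is `[CH:3](=[N:6]\C1CC1)/c1ccccc1`, which bears C3 and N6.

Reading the atoms. In partner A, N4 is the central atom, with C8 and its hydrogen on one side and S9 on the other; the formal charges are plus on N4 and minus on S9. In partner B, C3 carries a phenyl ring and a hydrogen, and N6 carries a cyclopropyl ring. Both groups stay on their atoms through the step. The product is a five-membered ring holding one sulfur and two nitrogens.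

Open questions for later me: how long are the two new bonds at the saddle point, how far has each come, and which partner gives electrons to the other?

By bond order is meant the Wiberg bond order in the IAO basis, by charge the IAO charge, at B3LYP-D3(BJ)/def2-SVP. The optimised saddle structure has 2.03 Å for C8-N6 and 3.00 Å for S9-C3 at the transition state. For scale, the ring in the product has C8-N6 at 1.38 Å at the product end of the path and S9-C3 at 1.87 Å. Now the bond orders of the new links: the bond order of S9-C3 at the transition state, 0.14, is smaller than that of C8-N6, 0.34. As a share of the whole change, C8-N6 stands at 29% of its change in bond order at the transition state, and S9-C3 stands at 14% of its change in bond order. Next, on average the two forming bonds stand at 21% of their change in bond order. What about the two old multiple bonds? The calculation has a C8-N4 bond order of 2.24 and an N6-C3 bond order of 1.66. Where between the two ends of the path does this structure lie? The saddle point is early.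

Now the electrons, and the frontier orbitals are the place to start: the gap from the HOMO of partner B to the LUMO of partner A at B3LYP-D3(BJ)/def2-SVP, 5.8 eV, is larger than the gap from the HOMO of partner A to the LUMO of partner B at B3LYP-D3(BJ)/def2-SVP, 4.9 eV. Atom by atom, N6 carries -0.28 e on N6 at the reactant end of the path, then -0.22 e on N6 at the transition state. Its new partner C8 carries -0.04 e on C8 at the reactant end of the path, then 0.00 e on C8 at the transition state.

How high is the climb to reach that saddle point? What follows is electronic energy with zero-point energy at M06-2X/def2-TZVP on geometries from B3LYP-D3(BJ)/def2-SVP in the gas phase, with each barrier counted from the complex of the two partners, wherever nothing else is named. In the calculation, with the saddle point and the minima on both sides kept as optimised at B3LYP-D3(BJ)/def2-SVP, the barrier in electronic energy with zero-point energy above the complex of the two partners in the gas phase comes to 7.8 kcal/mol at B3LYP-D3(BJ)/def2-SVP, 7.2 kcal/mol at B3LYP-D3(BJ)/6-31G(d), 7.7 kcal/mol at PBE0-D3(BJ)/def2-TZVP, 11.1 kcal/mol at ωB97X-D/6-311+G(d,p) and 11.8 kcal/mol at M06-2X/def2-TZVP. And where does the step end, once the ring is closed? It ends with a -34.4 kcal/mol reaction energy between the minima at the two ends of the path, in electronic energy with zero-point energy at M06-2X/def2-TZVP//B3LYP-D3(BJ)/def2-SVP in the gas phase.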